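`c1ccc(O/[CH:8]=[CH:7]/[O:3][CH2:6][C:2]#[CH:1])cc1>>c1ccc(O[C@@H:8]([CH:1]=[C:2]=[CH2:6])[CH:7]=[O:3])cc1`

`COc1ccc(/[CH:8]=[CH:7]/[O:3][CH2:6][C:2]#[CH:1])cc1>>COc1ccc([C@H:8]([CH:1]=[C:2]=[CH2:6])[CH:7]=[O:3])cc1`

The two reactions drawn here belong to one class: read from left to right, each is a propargyl Claisen-type [3,3]-sigmatropic rearrangement to an allene.

The phenoxy member and the 4-methoxyphenyl member share the same six-atom reacting chain: alkene carbons C8 and C7, ether oxygen O3, methylene carbon C6, and alkyne carbons C2 and C1, with C1 the terminal carbon that still has its hydrogen. Each starting material is a propargyl vinyl ether. In both reactions C8-C1 forms, joining the two ends of the chain, and O3-C6 breaks. C7-O3 rises to a double bond and C8-C7 drops to a single bond. C6-C2 rises to a double bond, and C2-C1, a triple bond in the starting material, is drawn as a double bond in the product. The one group that changes sits on C8, an atom that gains a bond. The phenoxy member has a phenoxy group there, attached through its oxygen. The 4-methoxyphenyl member has a benzene ring attached directly through carbon, with a methoxy group at the opposite ring position. Each product is an aldehyde, with C7 as the carbonyl carbon and O3 as its oxygen. C8 now carries the varied group, one hydrogen, the aldehyde carbon and an allene running from C1 through C2 to a methylene end at C6.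

The two barriers have the same kind of zero: the reactant at its lowest located minimum; the geometries come from B3LYP-D3(BJ)/def2-SVP for both levels; a gap is called only where it is larger than 1.0 kcal/mol; the barriers are given in electronic energy, in the gas phase.

The phenoxy member comes to a barrier of 24.0 kcal/mol at B3LYP-D3(BJ)/def2-SVP, the 4-methoxyphenyl member to one of 26.2 kcal/mol; between the two lies a gap of 2.2 kcal/mol, the phenoxy member being the lower.

At B3LYP-D3(BJ)/def2-TZVP one finds a barrier of 22.5 kcal/mol for the phenoxy member and of 24.6 kcal/mol for the 4-methoxyphenyl member; the phenoxy member's is the lower by 2.1 kcal/mol.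

The phenoxy member's barrier moves by -1.5 kcal/mol from B3LYP-D3(BJ)/def2-SVP to B3LYP-D3(BJ)/def2-TZVP, the 4-methoxyphenyl member's by -1.6 kcal/mol; the gap, the 4-methoxyphenyl member's barrier less the phenoxy member's, goes from +2.2 kcal/mol to +2.1 kcal/mol: a move of 0.1 kcal/mol.

With 79 pairs of 54 reactions of this class counted, 1.2 kcal/mol is the median size of a barrier's move and 0.3 kcal/mol that of a gap's; eight of ten gaps move by 0.4 kcal/mol or less; of the 64 pairs whose gap is called at B3LYP-D3(BJ)/def2-SVP, the order at B3LYP-D3(BJ)/def2-TZVP is the same in 64, the reverse in none and too close to call in none; this pair is among those counted.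

For a further pair of this class, carry the gap over from B3LYP-D3(BJ)/def2-SVP to B3LYP-D3(BJ)/def2-TZVP unchanged and allow 0.4 kcal/mol, which covers eight cases of ten; a barrier by itself moves by 1.2 kcal/mol in the median, at least twice as far as a gap (0.3 kcal/mol); the 0.4 kcal/mol comes from the spread of the gaps' moves and says nothing of the error of either level.

The gap of this pair moves by 0.1 kcal/mol, which lies within the 0.4 kcal/mol that covers eight cases of ten; the phenoxy member has the lower barrier at B3LYP-D3(BJ)/def2-SVP and at B3LYP-D3(BJ)/def2-TZVP alike: the order holds.

How often such an estimate holds was counted on some computed cases of the class; for further cases it may hold less often.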